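Bonds to make and break in `[CH:6]#[CH:2].COCO[BH:4]OCOC>>COCO[B:4](OCOC)[CH:6]=[CH2:2]`: C6-B4 and C2-H4 form, B4-H4 breaks. As drawn, from left to right, this step is a hydroboration of an alkyne by a free monomeric borane, boron and hydrogen adding to one side over four centres. The alkyne is acetylene, `[CH:6]#[CH:2]`: C6 and C2 are joined by a triple bond, and each carries one hydrogen. Neither carbon bears a substituent. The borane is `COCO[BH:4]OCOC`: B4 is neutral and three-coordinate, with H4 as its one hydrogen and two oxygen atoms as its other neighbours. Each of those oxygens belongs to a methoxymethoxy group, an oxygen joined through a methylene carbon to a second oxygen that ends in a methyl. The four reacting atoms are B4 and H4 on the borane, C6 and C2 on the alkyne. In the product, `[CH2:2]=[CH:6][B:4](OCOC)OCOC`, C6 bears B4 and one hydrogen, C2 bears the former H4 and a second hydrogen, and C6-C2 is a double bond where the alkyne has a triple bond. B4 now has C6 and the two oxygens as its three neighbours. Geometries from B3LYP-D3(BJ)/def2-SVP; on them electronic energies in the gas phase, barriers from the separated molecules. At B3LYP-D3(BJ)/def2-SVP this step's barrier is 26.9 kcal/mol, at B3LYP-D3(BJ)/def2-TZVP 32.0 kcal/mol: a move by +5.1 kcal/mol. In its class, 67 steps computed alike, the same change comes to +4.1 kcal/mol in the median and to between +3.5 kcal/mol and +5.6 kcal/mol in eight of ten: this step lies inside that span. For a next step computed alike expect the barrier at B3LYP-D3(BJ)/def2-TZVP within 1.5 kcal/mol of its barrier at B3LYP-D3(BJ)/def2-SVP plus the class's median: the sum lay that near in eight of ten or more of the steps counted. With nothing added this step's barriers at B3LYP-D3(BJ)/def2-SVP and at B3LYP-D3(BJ)/def2-TZVP lie 5.1 kcal/mol apart; adding the median gives 31.0 kcal/mol and leaves 1.0 kcal/mol: within the allowance. This step is one of the 67 steps counted.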